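`CC(C)(C)C1([S@@H+:7][SiH2-:6])CC1>>CC(C)(C)C1([S:7][SiH3:6])CC1`

`Fc1cccc(C2([S@@H+:7][SiH2-:6])CC2)c1>>Fc1cccc(C2([S:7][SiH3:6])CC2)c1`

Each of the two reactions drawn here, read from left to right, is a shift of a hydrogen from sulfur to silicon in the Lewis adduct of a silylene with a single thiol molecule, the second half of the insertion into the S-H bond, computed in the gas phase.

What stays the same in both reactions is the core of the reactant. The tert-butyl member and the 3-fluorophenyl member each contain a three-membered carbon ring. One carbon of that ring bears S7, a sulfur with a formal positive charge that carries H7 and is bonded to Si6. Si6 bears two other hydrogens and a formal negative charge. In both members the Si6-H7 bond forms and the S7-H7 bond breaks, so H7 passes from sulfur to silicon while S7 and Si6 remain joined. The one group that is changed sits on the ring carbon that bears S7. In the tert-butyl member it is a tert-butyl group, attached through its quaternary carbon. In the 3-fluorophenyl member it is a phenyl ring, with the fluorine on a ring carbon separated by one other ring carbon from the point of attachment. The ring carbon that carries this group neither gains nor loses a bond; it is the direct neighbour of S7. Each product is neutral as drawn, with S7 bonded to the ring carbon and to Si6, and with three hydrogens on Si6, H7 among them.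

At 1.0 kcal/mol or less a gap counts as too close to call; each structure is the one optimised in the gas phase, with the solvent model added by a single-point calculation; the numbers compared are electronic energies at B3LYP-D3(BJ)/def2-SVP; the zero of both barriers is the reactant at its lowest located minimum.

In the gas phase one finds a barrier of 17.5 kcal/mol for the tert-butyl member and of 15.2 kcal/mol for the 3-fluorophenyl member, a gap of 2.3 kcal/mol with the 3-fluorophenyl member as the lower.

For the tert-butyl member the barrier in a conductor-like polarizable continuum model of acetonitrile is 21.0 kcal/mol, for the 3-fluorophenyl member it is 19.2 kcal/mol, a gap of 1.8 kcal/mol with the 3-fluorophenyl member as the lower.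

With the change of medium the tert-butyl member's barrier moves by +3.5 kcal/mol and the 3-fluorophenyl member's by +4.0 kcal/mol; the gap between the two, counted as the 3-fluorophenyl member's barrier less the tert-butyl member's, changes from -2.3 kcal/mol to -1.8 kcal/mol, by 0.5 kcal/mol.

For the 123 pairs counted in this class, which 117 reactions make up, the median size of a barrier's move is 4.0 kcal/mol, that of a gap's move 0.5 kcal/mol; 0.9 kcal/mol or less is the move of eight gaps in ten; taken over the 50 pairs whose gap is called in the gas phase: the same order in the conductor-like model of acetonitrile in 31, the other order in none, too close to call in 19; this pair is among those counted.

When a further pair of the class is taken up, the estimate of the gap in the conductor-like model of acetonitrile is the gap in the gas phase, to within 0.9 kcal/mol in eight cases of ten; against a gap's 0.5 kcal/mol, a barrier's own median move is 4.0 kcal/mol: twice as much or more; the 0.9 kcal/mol comes from the spread of the gaps' moves and says nothing of the error of the continuum model.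

For this pair the gap's move is 0.5 kcal/mol: within the 0.9 kcal/mol that covers eight cases of ten; the order of the two holds, with the 3-fluorophenyl member the lower in the gas phase as in the conductor-like model of acetonitrile.

How often such an estimate holds was counted on some computed cases of the class; for further cases it may hold less often.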